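`FC(F)(F)[C:7]#[N+:3][O-:9].CO/[CH:4]=[CH:8]/C=O>>CO[C@H:4]1[O:9][N:3]=[C:7](C(F)(F)F)[C@@H:8]1C=O`

`FC(F)(F)[C:7]#[N+:3][O-:9].O=C/[CH:8]=[CH:4]/C(F)(F)F>>O=C[C@@H:8]1[C:7](C(F)(F)F)=[N:3][O:9][C@H:4]1C(F)(F)F`

One class holds both reactions shown: taken from left to right as drawn, either one is a 1,3-dipolar cycloaddition of a nitrile oxide to an alkene.

Same in both, for my own reference: the left-hand side of the methoxy member and of the trifluoromethyl member each holds the nitrile oxide `[O-:9][N+:3]#[C:7]C(F)(F)F`. It has a trifluoromethyl group on C7, a triple bond from C7 to N3, a positive formal charge on N3, and O9 on N3 with a negative formal charge. Its partner in each case is an open-chain alkene with a double bond between C8 and C4 and a formyl group on C8. The right-hand side of each member is one molecule, a five-membered ring of C4, O9, N3, C7 and C8.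

Two new bonds appear on the right: C7-C8 and O9-C4. C8-C4 drops to a single bond. C7-N3, triple on the left, is a double bond on the right. The formal charges on N3 and O9 are gone. No pair of atoms bonded on the left is unbonded on the right.

The changed group is the one on C4. The methoxy member has a methoxy group there, bonded through its oxygen; the trifluoromethyl member has a trifluoromethyl group, bonded through its carbon. That group is separate from the trifluoromethyl group on C7. On the left it sits directly on an alkene carbon, one of the atoms whose bonds change. On the right it sits on the ring carbon C4, directly on an end of the new O9-C4 bond, with C8 as the neighbouring ring atom.

What is compared throughout is the electronic reaction energy at B3LYP-D3(BJ)/def2-SVP; a reaction energy is, for both members, the difference between the separate, relaxed molecules of the two sides, left-hand side subtracted from right-hand side; the structures of reactants and products were optimised once, in the gas phase, and both media use them; two reaction energies within 1.0 kcal/mol of each other are too close to call; otherwise the more negative one is named as the lower.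

The methoxy member's reaction energy in the gas phase amounts to -43.1 kcal/mol, the trifluoromethyl member's to -45.9 kcal/mol; the trifluoromethyl member's reaction energy is the lower of the two, by 2.8 kcal/mol.

For the reaction energy in a conductor-like polarizable continuum model of toluene the calculation returns -42.3 kcal/mol for the methoxy member and -45.9 kcal/mol for the trifluoromethyl member; the difference comes to 3.6 kcal/mol, and the lower value belongs to the trifluoromethyl member.

On paper, the trifluoromethyl member's reaction forwards and the methoxy member's backwards add up to an exchange, whose energy is the trifluoromethyl member's reaction energy less the methoxy member's.

On going from the gas phase to the conductor-like model of toluene the reaction energy of the methoxy member shifts by +0.8 kcal/mol, the one of the trifluoromethyl member by 0.0 kcal/mol; that takes the difference from -2.8 kcal/mol to -3.6 kcal/mol: a change of 0.8 kcal/mol.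

Within the class (865 counted pairs from 961 reactions), a reaction energy shifts by 0.4 kcal/mol in the median, a difference by 0.3 kcal/mol (sizes only); eight in ten differences change by 0.7 kcal/mol at most; a lower member can be named in the gas phase in 624 pairs: in the conductor-like model of toluene the same member is lower in 589, the other in none, and the call is too close in 35; this pair was itself counted.

On a further pair from this class, the difference in the gas phase is kept as the estimate in the conductor-like model of toluene, with 0.7 kcal/mol either way covering eight cases out of ten; in 589 of the 624 ranked pairs the lower member stays the same; single reaction energies are shifted more, but less than twice as much: 0.4 kcal/mol against 0.3 kcal/mol in the median; the accuracy of the continuum model is not what these counts test.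

This pair's own difference changes by 0.8 kcal/mol between the two settings, outside the rule's 0.7 kcal/mol; and the trifluoromethyl member keeps the lower reaction energy from the gas phase to the conductor-like model of toluene.

How often such an estimate holds was counted on some computed cases of the class; for further cases it may hold less often.

On the same geometries the more reliable ωB97M-V/def2-TZVP gives gas-phase reaction energies of -51.1 kcal/mol for the methoxy member and -52.6 kcal/mol for the trifluoromethyl member.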